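`COC[C:4]1=[CH:2][CH:9]=[CH:3][C@@H:8]1[B:5](OC)OC`

All four molecules share a five-membered carbon ring in which C4-C2 and C9-C3 are drawn double. C8 is the one saturated ring carbon, and it bears a hydrogen and the boron atom B5, which carries two methoxy groups. C4 is the ring neighbour of C8, and it bears the group that varies.

Drawn for the methoxymethyl member, the reaction is `COC[C:4]1=[CH:2][CH:9]=[CH:3][C@@H:8]1[B:5](OC)OC>>COC[C@@:4]1([B:5](OC)OC)[CH:2]=[CH:9][CH:3]=[CH:8]1`. B5-C4 forms and B5-C8 breaks, and the boron passes from one ring carbon to its neighbour. In the drawing, C8-C3 and C2-C9 rise to double bonds, while C4-C2 and C9-C3 drop to single bonds. This change of bonds is common to all four members.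

The difference between the members therefore sits directly on the carbon that receives the boron. In `COC[C:4]1=[CH:2][CH:9]=[CH:3][C@@H:8]1[B:5](OC)OC`, a methylene carbon stands on C4 and bears the methoxy oxygen. In `CO[B:5](OC)[C@@H:8]1[CH:3]=[CH:9][CH:2]=[C:4]1C1OCCO1`, the atom on C4 is a saturated ring carbon bearing both oxygens of a five-membered ring. In `CO[B:5](OC)[C@H:8]1[CH:3]=[CH:9][CH:2]=[C:4]1c1ccncc1`, C4 bears a six-membered ring with one nitrogen, attached at the ring carbon opposite that nitrogen. In `CO[B:5](OC)[C@H:8]1[CH:3]=[CH:9][CH:2]=[C:4]1c1cccnc1`, the same ring is attached at a carbon with one further carbon between it and the nitrogen. As drawn, the members form two pairs: a saturated carbon on C4 in the first two, and a pyridyl ring carbon on C4 in the other two.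

The forecaster pictured a transition state with the boron bridging C8 and C4 and with partial negative charge on both ring termini. It reasoned that a group draining charge out of C4 would lower the barrier. The forecaster expected that both pyridyl rings would pull charge away from C4 through conjugation. It reasoned that the nitrogen of the 4-pyridyl group would act by direct conjugation and the nitrogen of the 3-pyridyl group mainly by induction. The forecaster judged that the 4-pyridyl member would have the lowest barrier and that the 3-pyridyl member would come next. It reasoned that the two saturated groups could not conjugate. It argued that the two oxygens of the 1,3-dioxolan-2-yl group would withdraw charge more strongly than the single oxygen of the methoxymethyl group. The forecaster concluded that the methoxymethyl member would have the highest barrier and that the 1,3-dioxolan-2-yl member would lie below it.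

Energies enter here, and the level is ωB97M-V/def2-TZVP//B3LYP-D3(BJ)/def2-SVP in the gas phase and the energies are given in electronic energy, unless something else is named; a barrier is counted from the reactant at its lowest located minimum. The blind forecast that the barriers would rise in the order the 4-pyridyl member, the 3-pyridyl member, the 1,3-dioxolan-2-yl member and the methoxymethyl member does not hold: in rising order of the barrier in electronic energy above the reactant at its lowest located minimum at ωB97M-V/def2-TZVP//B3LYP-D3(BJ)/def2-SVP in the gas phase: the methoxymethyl member, 17.5 kcal/mol, and the 3-pyridyl member, 18.4 kcal/mol, about the same; the 4-pyridyl member, 20.2 kcal/mol; the 1,3-dioxolan-2-yl member, 21.7 kcal/mol. Across the four members the calculation gives a range of 4.2 kcal/mol between the lowest and the highest value of the barrier in electronic energy above the reactant at its lowest located minimum at ωB97M-V/def2-TZVP//B3LYP-D3(BJ)/def2-SVP in the gas phase in the series. Beside it stands a range of 5.3 kcal/mol between the lowest and the highest value of the barrier in electronic energy above the reactant at its lowest located minimum at B3LYP-D3(BJ)/def2-SVP in the gas phase in the series.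

Now the reaction energies. In rising order of the reaction energy in electronic energy between the separate, relaxed molecules of the two sides at ωB97M-V/def2-TZVP//B3LYP-D3(BJ)/def2-SVP in the gas phase: the methoxymethyl member, 4.9 kcal/mol; the 1,3-dioxolan-2-yl member, 6.0 kcal/mol; the 4-pyridyl member, 8.4 kcal/mol, and the 3-pyridyl member, 8.5 kcal/mol, about the same. Does the reaction energy go along with the barrier here? Among the four members, in two of the four pairs that differ in both, the lower barrier in electronic energy above the reactant at its lowest located minimum at ωB97M-V/def2-TZVP//B3LYP-D3(BJ)/def2-SVP in the gas phase goes with the lower reaction energy between the separate, relaxed molecules of the two sides, in the other two with the higher: the two do not go one way together; in one further pair the barrier differs though the reaction energy does not. The next question concerns the lengths at the transition state.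

In the saturated pair, B5-C4 at the transition state of the methoxymethyl member, 1.82 Å, and B5-C8, 1.80 Å, are about the same, and B5-C4 at the transition state of the 1,3-dioxolan-2-yl member, 1.80 Å, and B5-C8, 1.83 Å, are about the same. In the pyridyl pair, B5-C4 at the transition state of the 4-pyridyl member, 1.82 Å, and B5-C8, 1.85 Å, are about the same, while B5-C4 at the transition state of the 3-pyridyl member, 1.80 Å, is shorter than B5-C8, 1.87 Å.

The same two bonds can also be followed by their change in bond order, and the bond orders are of Wiberg's kind, in the IAO basis, at B3LYP-D3(BJ)/def2-SVP. The transition state is central in all four members. Bond by bond, B5-C4 stands at 56% of its change in bond order at the transition state of the methoxymethyl member, and B5-C8 stands at 47% of its change in bond order. In the dioxolane-bearing case, B5-C4 stands at 55% of its change in bond order at the transition state of the 1,3-dioxolan-2-yl member, and B5-C8 stands at 48% of its change in bond order. B5-C4 stands at 55% of its change in bond order at the transition state of the 4-pyridyl member, while B5-C8 stands at 51% of its change in bond order. Last of the four, B5-C4 stands at 59% of its change in bond order at the transition state of the 3-pyridyl member, and B5-C8 stands at 56% of its change in bond order.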